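`C[C:9](N)([OH:1])[O:5][CH:4]=O`

Four atoms carry every change in this step: O1, C9, O5 and C4, and at the saddle point they form a ring of four. What has to be known before any number is asked for? The connections come from the starting structure `C[C:9](N)([OH:1])[O:5][CH:4]=O`. C9 bears a methyl group, an amino group, the hydroxyl oxygen O1 and the ester oxygen O5. O5 in turn is tied to the formyl carbon C4. The products are `C[C:9](N)=[O:5]` and `O=[CH:4][OH:1]`.

Which bonds must change to get there? C4-O1 forms. C4-O5 breaks. C9-O1 breaks. C9-O5 rises to a double bond. In the drawn structures O1 keeps its hydrogen throughout, so the hydroxyl group moves as a whole from C9 to C4, and the molecule parts into an amide and formic acid.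

Where do the structures come from? The saddle point and the minima on both sides of it were optimised at B3LYP-D3(BJ)/def2-SVP, and every other level is a single point on those geometries.

Three questions are then open. How high is the climb to the four-membered ring? How does the answer change when the level changes? And what does each level say about the energy of the step as a whole?

An energy needs its convention before it can be read: energies are given in electronic energy at B3LYP-D3(BJ)/def2-SVP in the gas phase, unless something else is named, and a barrier is counted from the minimum at the reactant end of the path.

How high is the barrier? The calculation gives this: on the geometries optimised at B3LYP-D3(BJ)/def2-SVP, the saddle point's and those of the minima on both sides, the barrier in electronic energy above the minimum at the reactant end of the path in the gas phase comes to 41.0 kcal/mol at B3LYP/def2-SVP, 45.1 kcal/mol at M06-2X/def2-TZVP and 41.1 kcal/mol at B3LYP-D3(BJ)/def2-SVP.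

Now the two ends of the path. For the geometry's own level the calculation gives a reaction energy of -12.6 kcal/mol in electronic energy between the minima at the two ends of the path at B3LYP-D3(BJ)/def2-SVP in the gas phase. With the same functional and the dispersion term left off, it gives a reaction energy of -14.4 kcal/mol in electronic energy between the minima at the two ends of the path at B3LYP/def2-SVP//B3LYP-D3(BJ)/def2-SVP in the gas phase. With the other functional and the other basis set, it gives a reaction energy of -7.2 kcal/mol in electronic energy between the minima at the two ends of the path at M06-2X/def2-TZVP//B3LYP-D3(BJ)/def2-SVP in the gas phase.

What remains is the distance of each barrier from that of the geometry's own level, in the same order of levels. As for the plain functional, going from B3LYP-D3(BJ)/def2-SVP to B3LYP/def2-SVP//B3LYP-D3(BJ)/def2-SVP, in electronic energy in the gas phase, moves the barrier, counted from the minimum at the reactant end of the path, by 0.1 kcal/mol, which counts as about the same. As for the second functional, going from B3LYP-D3(BJ)/def2-SVP to M06-2X/def2-TZVP//B3LYP-D3(BJ)/def2-SVP, in electronic energy in the gas phase, raises the barrier, counted from the minimum at the reactant end of the path, by 4.0 kcal/mol.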